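What could the forecaster see, and what could it not? I begin there. It had the structures, the bonds that change, the level and the medium. It had no number from the calculation.

I write the step down: `COc1cccc([C:2](=[O:10])[CH:8]=[C:7]=[O:4])c1.C[C:3]#[CH:6]>>COc1cccc(-[c:2]2[o:10][cH:6][c:3](C)[c:7](=[O:4])[cH:8]2)c1`. As drawn, from left to right, this step is a [4+2] cycloaddition of an alpha-oxoketene with an alkyne to a 4H-pyran-4-one. Partner A is `COc1cccc([C:2](=[O:10])[CH:8]=[C:7]=[O:4])c1`, which bears C2, O4, C7, C8 and O10, and partner B is `[CH:6]#[C:3]C`, which bears C3 and C6.

I read the structures. In partner A, C2 carries the methoxy-bearing aryl ring and a double bond to O10. C8 stands between C2 and C7. C7 has double bonds to C8 and to O4. In partner B, C3 carries the methyl group and C6 is the terminal carbon. Two bonds form: O10-C6 and C7-C3. The product has a six-membered ring with one oxygen in it. O4 stays on C7 as the ring carbonyl.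

Now the forecast. The forecaster reasoned that C7 would be the most electrophilic site of partner A. It reasoned that the methyl group on C3 would raise the electron density of the alkyne. It expected C3 to attack C7 and O10 to capture C6. The forecaster thought that the carbon-carbon bond would be well advanced at the transition state, since it would join the most nucleophilic and most electrophilic sites, though it was probably mistaken in taking C3 for the alkyne's nucleophilic end, which is normally the terminal carbon, C6. The forecaster expected the carbon-oxygen bond to lag behind, because that oxygen would be a weak nucleophile and that carbon a modest electrophile. The forecaster guessed one length for C7-C3 and a longer one for O10-C6. The forecaster argued that an unactivated alkyne would be a poor partner that would have to distort from linearity. The forecaster reasoned that the aryl group on C2 would slightly reduce the electrophilicity of the four-atom unit. The forecaster guessed a figure for the barrier above the complex of the two partners. The forecaster concluded that the transition state would sit centrally on the path.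

I go to the computed saddle point now. It has a single imaginary frequency of 425i cm-1. The path runs in one stage.

I take the carbon-carbon bond next. The optimised structure has a C7-C3 distance of 2.10 Å at the transition state. The forecast of 2.10 Å for C7-C3 is exactly the calculated value and counts as a hit.

The carbon-oxygen bond is my next stop. There the calculation shows an O10-C6 distance of 2.18 Å. The forecast of 2.50 Å for O10-C6 is 0.32 Å longer than the calculated value. The product has a C7-C3 distance of 1.48 Å at the product end of the path and an O10-C6 distance of 1.35 Å.

A distance is one measure. I want a second one. The charges are IAO charges and the bond orders are of Wiberg's kind, in the IAO basis, at B3LYP-D3(BJ)/def2-SVP. The two new bonds show a C7-C3 bond order of 0.33 at the transition state and an O10-C6 bond order of 0.20. How far is that along each bond's whole change? C7-C3 stands at 31% of its change in bond order. O10-C6 stands at 17% of its change in bond order. On average the two forming bonds stand at 24% of their change in bond order. The blind forecast that the transition state would be central does not hold: the saddle point is early.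

I stay with this structure a moment. Inside partner A, it shows a C2-C8 bond order of 1.22 at the transition state, a C8-C7 bond order of 1.44 and an O10-C2 bond order of 1.57. Partner B shows a C6-C3 bond order of 2.46.

Which orbital pair stands closer? The gap from the HOMO of partner A to the LUMO of partner B at B3LYP-D3(BJ)/def2-SVP, 7.7 eV, is larger than the gap from the HOMO of partner B to the LUMO of partner A at B3LYP-D3(BJ)/def2-SVP, 5.6 eV. Has charge moved between the partners? Partner A has taken up 0.16 e of charge at the transition state, and partner B has given up 0.16 e of charge at the transition state.

I need energies now. The level is ωB97X-D/def2-TZVP//B3LYP-D3(BJ)/def2-SVP in the gas phase and the energies are given in electronic energy, unless something else is named; a barrier is counted from the complex of the two partners. What does the deformation cost? The electronic distortion energy of partner B at B3LYP-D3(BJ)/def2-SVP in the gas phase, 11.5 kcal/mol, is smaller than that of partner A, 18.9 kcal/mol. Next comes an electronic interaction energy of -13.0 kcal/mol between the two distorted partners at the transition state at B3LYP-D3(BJ)/def2-SVP in the gas phase.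

Where does the path end? The step as drawn has a reaction energy in electronic energy between the minima at the two ends of the path at ωB97X-D/def2-TZVP//B3LYP-D3(BJ)/def2-SVP in the gas phase that comes to -53.5 kcal/mol.

One question remains, the height of the climb. Keeping the structures of the saddle point and of the minima on both sides as B3LYP-D3(BJ)/def2-SVP gave them, the barrier in electronic energy above the complex of the two partners in the gas phase is 21.7 kcal/mol at B3LYP-D3(BJ)/def2-SVP, 27.8 kcal/mol at M06-2X/6-311+G(d,p), 22.6 kcal/mol at PBE0-D3(BJ)/def2-TZVP, 28.0 kcal/mol at ωB97X-D/6-311+G(d,p) and 28.7 kcal/mol at ωB97X-D/def2-TZVP. The blind forecast of 24.0 kcal/mol for the barrier in electronic energy above the complex of the two partners at ωB97X-D/def2-TZVP//B3LYP-D3(BJ)/def2-SVP in the gas phase lies 4.7 kcal/mol under the calculated value.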